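Start with the groups on the drawing: `C[Se@:7](=[O:4])[C@:9](C)(c1ccccc1)[CH3:8]>>C[Se:7][OH:4].C[C:9](c1ccccc1)=[CH2:8]`. Selenium Se7 bears a methyl group and the oxygen O4, and its third partner is C9, a carbon that carries a phenyl ring and two methyl groups. C8 is the carbon of one of those two methyls, and H8 is one of its hydrogens.

The step drawn here, read from left to right, is a selenoxide syn elimination.

The left side is a single molecule, the selenoxide `C[Se@](=O)C(C)(C)c1ccccc1`, with the selenium-oxygen link drawn double and a stereo mark on selenium. The right side has two molecules. One is `C[Se:7][OH:4]`, a small selenium compound in which O4 carries the former H8 as a hydroxyl group. The other is the alkene `[CH2:8]=[C:9](C)c1ccccc1`, whose methylene end is C8.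

One new bond stands on the product side: H8-O4 forms. Two are gone: H8-C8 breaks, and C9-Se7 breaks, which is what separates the two product molecules. C8-C9, drawn single on the left, rises to a double bond. The selenium-oxygen link is drawn single on the right, and selenium has two bonded partners there in place of three, with no stereo mark.

Energies, geometries and harmonic frequencies alike come from B3LYP-D3(BJ)/def2-SVP, gas phase; the class is one in which one molecule becomes two; both reaction energies are taken between the separate, relaxed molecules of the two sides, the reactant side's energy being taken off the product side's. In electronic energy the reaction energy is 3.3 kcal/mol, with zero-point energy 1.6 kcal/mol: this step's correction comes to -1.7 kcal/mol. The correction is a change in zero-point energy, the energy that every vibration keeps even at absolute zero: where one molecule splits, some of its vibrations turn into translation and rotation of the two parts, which takes from the product side's zero-point energy. Taking every class together, over 8,144 computed steps in which one molecule becomes two, none larger than 24 non-hydrogen atoms, the median of the corrections is -3.8 kcal/mol and four in five fall between -5.0 kcal/mol and -2.4 kcal/mol; for a step whose class is not counted, that gives: electronic reaction energy less 3.8 kcal/mol, margin 1.4 kcal/mol. Narrowed to this class (106 counted steps) the median correction is -2.3 kcal/mol and four in five fall between -2.7 kcal/mol and -1.9 kcal/mol; this step lies over that range. On a further step of the class the estimate of the reaction energy with zero-point energy is its electronic reaction energy less 2.3 kcal/mol, give or take 0.4 kcal/mol, that range's farthest reach from its median; what the margin covers is the correction's spread, not the error of a reaction energy. Here the rule by the count of molecules yields -0.5 kcal/mol and the calculation 1.6 kcal/mol: a gap of 2.1 kcal/mol, outside that rule's margin of 1.4 kcal/mol. With the class's median instead, 3.3 kcal/mol less 2.3 kcal/mol makes 1.0 kcal/mol, 0.6 kcal/mol away from the computed 1.6 kcal/mol, outside the class's margin of 0.4 kcal/mol; on this step the class's rule is the closer of the two.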